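The case turns on which groups sit on the reacting atoms as drawn. The diazo compound `CC(=O)[C:7](C)=[N+:9]=[N-:2]` has its carbon C7 bonded to N9, with the terminal N2 beyond it, and C7 carries a methyl group and an acetyl group. The alkyne `CC(=O)OC[C:4]#[C:8]C` is internal: C8 bears a methyl group, while C4 bears an acetoxymethyl arm, a methylene joined to the oxygen of an acetate ester. The two ends of the alkyne differ only in these groups, so the diazo compound can add in two orientations.

Path 2 is drawn as `CC(=O)[C:7](C)=[N+:9]=[N-:2].CC(=O)OC[C:4]#[C:8]C>>CC(=O)OC[C:4]1=[C:8](C)[N:2]=[N:9][C@@:7]1(C)C(C)=O`. On this path, C7-C4 forms and N2-C8 forms. Path 1 is drawn as `CC(=O)[C:7](C)=[N+:9]=[N-:2].CC(=O)OC[C:4]#[C:8]C>>CC(=O)OC[C:4]1=[C:8](C)[C@:7](C)(C(C)=O)[N:9]=[N:2]1`. Here C7-C8 forms and N2-C4 forms. On either path C7-N9 drops to a single bond and C4-C8 drops from a triple to a double bond. The ring of each product has five atoms, and C7 in that ring bears the methyl group, the acetyl group, N9 and one former alkyne carbon.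

From the structures the forecaster reasoned that C7 would be the nucleophilic end of the dipole and N2 the electrophilic end. It reasoned that the ester oxygen on the arm at C4 would pull electron density inductively. The forecaster judged that C8 would then have the larger share of the empty orbital and that C4 would better tolerate a bond to nitrogen. That pairing would join C7 to C8 and N2 to C4. The forecaster also argued that C7 with its two groups should meet the methyl-bearing C8 and should avoid the larger arm on C4. The forecaster expected that path 1 would have the lower barrier.

Here the level is ωB97M-V/def2-TZVP//B3LYP-D3(BJ)/def2-SVP in the gas phase, energies are told in electronic energy and a barrier is measured from the separated molecules, save where something else is named. The blind forecast that path 1 would have the lower barrier does not hold: the barrier in electronic energy above the separated molecules at ωB97M-V/def2-TZVP//B3LYP-D3(BJ)/def2-SVP in the gas phase on path 1, 15.8 kcal/mol, and that on path 2, 15.9 kcal/mol, are about the same.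

What do the two saddle points look like? In both, the reacting atoms form a ring of five atoms, and the acetyl group on C7 is s-trans. By bond order is meant the Wiberg bond order in the IAO basis, at B3LYP-D3(BJ)/def2-SVP.

Path 2 comes first. In the calculation the forming bonds stand at 2.29 Å for C7-C4 and 2.19 Å for N2-C8 at the transition state of path 2. How far have they come? C7-C4 stands at 28% of its change in bond order, and N2-C8 stands at 27% of its change in bond order. At the transition state of path 2, C7-C4 and N2-C8 are about equally far along.

The other orientation can be read the same way. Path 1 has its forming bonds at 2.30 Å for C7-C8 and 2.18 Å for N2-C4 at the transition state of path 1. In terms of progress, C7-C8 stands at 28% of its change in bond order, and N2-C4 stands at 27% of its change in bond order. Seen along the whole of each path, the transition state is early in both paths.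

Now the two barriers can be placed beside each other. Set side by side, the barrier in electronic energy above the separated molecules at ωB97M-V/def2-TZVP//B3LYP-D3(BJ)/def2-SVP in the gas phase of path 2 and that of path 1 lie 0.1 kcal/mol apart, which counts as about the same. Path 1 and path 2 lie too close to name a winner.

Each path ends in its own ring product, `CC(=O)OCC1=C(C)N=N[C@@]1(C)C(C)=O` on path 2 and `CC(=O)OCC1=C(C)[C@](C)(C(C)=O)N=N1` on path 1. Turning to the two sides of the reaction, the reaction energy in electronic energy between the separate, relaxed molecules of the two sides at ωB97M-V/def2-TZVP//B3LYP-D3(BJ)/def2-SVP in the gas phase on path 1, -52.1 kcal/mol, and that on path 2, -52.9 kcal/mol, are about the same. A final comparison concerns the barriers again: the barrier in electronic energy above the separated molecules at B3LYP-D3(BJ)/def2-SVP in the gas phase on path 1, 11.5 kcal/mol, and that on path 2, 11.3 kcal/mol, are about the same.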